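What changes when this ketene meets formaldehyde, and what barrier belongs to the step?

Look first at what stands on the reacting atoms in the drawing: `COC(=O)C[C:1](=[O:9])[CH:6]=[C:10]=[O:8].[CH2:3]=[O:7]>>COC(=O)C[C:1]1=[CH:6][C:10](=[O:8])[O:7][CH2:3][O:9]1`. As drawn, from left to right, this step is a [4+2] cycloaddition of an alpha-oxoketene with a carbonyl compound to a 1,3-dioxin-4-one.

Take the ketene, `COC(=O)C[C:1](=[O:9])[CH:6]=[C:10]=[O:8]`. Its reacting atoms form a chain of four: O9, C1, C6 and C10. O9 is the oxygen of a ketone carbonyl at C1. C1 also carries a methylene group, and that methylene group leads on to a methyl ester, whose own bonds stay as drawn. C6 bears one hydrogen and links the ketone carbon to the ketene carbon. C10 is the ketene carbon, double-bonded to both C6 and O8.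

The other molecule, `[CH2:3]=[O:7]`, is formaldehyde. C3 carries two hydrogens and a double bond to O7, and neither end bears any further group.

Now the bonds. Two bonds form, and they join the two molecules at both ends of the chain: O9-C3 forms, and C10-O7 forms. No bond breaks as drawn. Inside the chain, C1-C6 rises to a double bond, while O9-C1 and C6-C10 each drop to a single bond. In formaldehyde, C3-O7 drops to a single bond.

The product, `COC(=O)C[C:1]1=[CH:6][C:10](=[O:8])[O:7][CH2:3][O:9]1`, has a new six-membered ring, closed through O9-C3 and C10-O7. C3 now stands between two ring oxygens, C10 is the carbonyl carbon of a cyclic ester, and C1 bears the side chain with the methyl ester.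

Gas phase, electronic energies, barriers from the complex of the two partners; the geometries come from B3LYP-D3(BJ)/def2-SVP. The barriers here count from the complex to which the two molecules first bind: at B3LYP-D3(BJ)/def2-SVP it lies 6.6 kcal/mol below them, and from them the barrier would read -1.9 kcal/mol, a negative number. The depth of the complex is no sharp number here: in a double-zeta basis close partners borrow each other's basis functions, and that lowers both the complex and the transition state by a few kcal/mol against the separated molecules. At B3LYP-D3(BJ)/def2-SVP this step's barrier is 4.7 kcal/mol, at ωB97M-V/def2-TZVP 8.3 kcal/mol: a move by +3.6 kcal/mol. Among the 248 steps of its class computed alike the median move is +3.2 kcal/mol; between +2.1 kcal/mol and +3.8 kcal/mol lie eight of ten: this step lies inside that span. In eight of ten or more of these steps the class's median, added to the barrier at B3LYP-D3(BJ)/def2-SVP, gave the barrier at ωB97M-V/def2-TZVP to within 1.1 kcal/mol: on a next step of the class computed alike allow for that much. For this step too the sum came within the allowance: 7.9 kcal/mol, 0.4 kcal/mol from its barrier at ωB97M-V/def2-TZVP; with nothing added the two barriers lie 3.6 kcal/mol apart; this step is one of the 248 steps counted.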